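Question: for the rearrangement `C#C[C@H:7](O)[C:2]#[N:5]>>C#C[C@H:7](O)[N+:5]#[C-:2]`, how does the barrier of one and the same saddle point come out at each of four levels of theory?

Two bonds carry the step. C7-N5 forms and C7-C2 breaks. In the reactant `C#C[C@H:7](O)[C:2]#[N:5]`, the carbon C7 holds a hydrogen, a hydroxyl group, an ethynyl group and the cyano group, and the cyano group is attached through its carbon C2. In the product `[C-:2]#[N+:5][C@@H:7](O)C#C`, the same two-atom unit is attached through its nitrogen N5, which now bears a formal positive charge, while C2 is terminal and bears a formal negative charge. The triple bond between C2 and N5 is drawn as a triple bond on both sides. The hydroxyl group and the ethynyl group stay on C7 and take no part in the list of changing bonds. The whole event is therefore a turning of the two-atom unit at C7, from its carbon end to its nitrogen end, within one molecule.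

The saddle point and the minima on both sides of it were optimised at B3LYP-D3(BJ)/def2-SVP in the gas phase. The three further levels are single points on those structures. Two things are open. By how much does the barrier differ when the level is changed? And how high is it at each level?

An energy needs a convention, and here energies are given in electronic energy at B3LYP-D3(BJ)/def2-SVP in the gas phase, unless something else is named, and a barrier is counted from the minimum at the reactant end of the path.

The shifts come before the absolute values, and the levels are taken in this order: the geometry's own level without its dispersion term, and then the two levels with the triple-zeta basis set. For the plain variant, going from B3LYP-D3(BJ)/def2-SVP to B3LYP/def2-SVP//B3LYP-D3(BJ)/def2-SVP, in electronic energy in the gas phase, moves the barrier, counted from the minimum at the reactant end of the path, by 0.5 kcal/mol, which counts as about the same. Next in the order, going from B3LYP-D3(BJ)/def2-SVP to M06-2X/def2-TZVP//B3LYP-D3(BJ)/def2-SVP, in electronic energy in the gas phase, lowers the barrier, counted from the minimum at the reactant end of the path, by 1.3 kcal/mol. For the remaining level, going from B3LYP-D3(BJ)/def2-SVP to ωB97M-V/def2-TZVP//B3LYP-D3(BJ)/def2-SVP, in electronic energy in the gas phase, lowers the barrier, counted from the minimum at the reactant end of the path, by 2.4 kcal/mol.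

Now the barriers themselves, in the same order. At the geometry's own level the climb from the cyano compound to the saddle point is a 54.3 kcal/mol barrier in electronic energy above the minimum at the reactant end of the path at B3LYP-D3(BJ)/def2-SVP in the gas phase. The single point of the plain variant yields a 54.9 kcal/mol barrier in electronic energy above the minimum at the reactant end of the path at B3LYP/def2-SVP//B3LYP-D3(BJ)/def2-SVP in the gas phase. The third value in the row is a 53.0 kcal/mol barrier in electronic energy above the minimum at the reactant end of the path at M06-2X/def2-TZVP//B3LYP-D3(BJ)/def2-SVP in the gas phase. The fourth is a 52.0 kcal/mol barrier in electronic energy above the minimum at the reactant end of the path at ωB97M-V/def2-TZVP//B3LYP-D3(BJ)/def2-SVP in the gas phase.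

What separates the two minima at the ends of the path? For the geometry's own level the calculation finds a reaction energy of 16.2 kcal/mol in electronic energy between the minima at the two ends of the path at B3LYP-D3(BJ)/def2-SVP in the gas phase. The plain variant has a reaction energy of 16.5 kcal/mol in electronic energy between the minima at the two ends of the path at B3LYP/def2-SVP//B3LYP-D3(BJ)/def2-SVP in the gas phase. Then comes a reaction energy of 16.1 kcal/mol in electronic energy between the minima at the two ends of the path at M06-2X/def2-TZVP//B3LYP-D3(BJ)/def2-SVP in the gas phase. The row closes with a reaction energy of 16.3 kcal/mol in electronic energy between the minima at the two ends of the path at ωB97M-V/def2-TZVP//B3LYP-D3(BJ)/def2-SVP in the gas phase.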